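Look at what is drawn: `C(O)([C@H]1N(Cc2[c:7]c(OC[CH:2]=[CH2:1])c(O)c(c2Br)Br)C(CC1)=O)=O>>C1Oc2c(O)c(Br)c(Br)c([c:7]2[C@H:2]1[CH2:1])CN1[C@@H](CCC1=O)C(O)=O`. Which groups flank the reacting atoms? C7 is a ring carbon with no hydrogen. On one side of it stands the ring carbon that bears the allyl ether oxygen, and on the other the ring carbon that bears the methylene linked to the ring nitrogen. C2 is the inner carbon of the allyl double bond, and C1 is its terminal methylene. One new bond has to form, C2-C7, and C1-C2 falls to a single bond. In kind, the step is an attack of an aryl radical on an allyl group that closes a five-membered ring.

What would you expect from the structures alone? The forecaster reasoned that a reactive, localized radical was being traded for a new carbon-carbon single bond. It concluded that the step should be strongly exothermic and the transition state early. The forecaster thought the short tether would let the alkene reach the radical lobe readily. It reasoned that the unstabilized aryl radical would need little electronic reorganization. Closing the ring should cost entropy, and the forecaster expected that cost to add to the electronic barrier. With an early transition state, the forming bond should stay long, beyond a normal single bond.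

Now the geometry. The alkene of the reactant shows C1-C2 measuring 1.32 Å at the reactant end. How far apart are the reacting carbons at the top of the barrier? The computation shows C2-C7 measuring 2.39 Å in the transition state, next to a C1-C2 distance of 1.34 Å at the saddle. The guess of 2.30 Å for C2-C7 was 0.09 Å too short. Compare a C2-C7 distance of 1.53 Å at the path's product end, beside a C1-C2 separation of 1.48 Å in the path's last minimum.

What is the barrier, then? The measure is gas-phase free energy (298 K and 1 atm, low modes after Grimme), from the path's first minimum. Both geometries and energies come from the neural network potential OrbMol v2. The climb comes out as a 1.6 kcal/mol barrier. The blind forecast of 6.5 kcal/mol for the barrier proved 4.9 kcal/mol too high. And where does the step land? This ring closure has a reaction energy that comes to -34.2 kcal/mol from one end of the path to the other. The path started from a single starting conformer. The potential approximates ωB97M-V/def2-TZVPD.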